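`CCCN(c1ccncc1)n1cccc1/[CH:2]=[N:5]/c1ccc(F)cc1.C/[CH:6]=[CH:11]/[N:8]1CCC[C@H]1[C:3](=O)[OH:1]`

What does "the barrier" of the following step mean? In the substrate, the imine carbon C2 carries a pyrrole ring and is double-bonded to N5, which bears a fluorophenyl ring. In the propanal proline enamine, C6 carries a methyl group and is double-bonded to C11, and C11 is bonded to the ring nitrogen N8. The ring carbon next to N8 bears the carboxylic acid group, with C3, O1 and the acid hydrogen H1.

Drawn in full, the step is `CCCN(c1ccncc1)n1cccc1/[CH:2]=[N:5]/c1ccc(F)cc1.C/[CH:6]=[CH:11]/[N:8]1CCC[C@H]1[C:3](=O)[OH:1]>>CCCN(c1ccncc1)n1cccc1[C@@H:2]([NH:5]c1ccc(F)cc1)[C@H:6](C)/[CH:11]=[N+:8]1\CCC[C@H]1[C:3](=O)[O-:1]`.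

As drawn, the step is an addition of a proline enamine to an imine. Two bonds form, C2-C6 and N5-H1, and H1-O1 breaks. C2-N5 and C11-C6 each drop to a single bond, and N8-C11 rises to a double bond. In the product N8 bears a positive formal charge and O1 a negative one.

How high is the saddle point? Does the number change with the kind of energy, and with the zero of the count?

Numbers mean electronic energy, gas phase, with barriers from the separated molecules, save where noted. Geometries and energies were computed with OrbMol v2, a neural network potential. The step has a 5.1 kcal/mol barrier in electronic energy above the separated molecules. Only one starting conformer was followed.

Next comes the kind of energy. The treatment of low modes after Grimme gives each vibration an entropy between that of a harmonic oscillator and that of a free rotor, closer to the rotor the softer the vibration, while zero-point energy and enthalpy stay harmonic. The step then has a 22.2 kcal/mol barrier in free energy (298 K, 1 atm, low modes after Grimme) above the separated molecules. Free energy in place of electronic energy raises the barrier, counted from the separated molecules, by 17.1 kcal/mol. Most of that rise is the price of joining two freely moving molecules into one.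

Does the count begin at the separated molecules or at the pair that the two partners form? The second choice gives an 18.8 kcal/mol barrier in electronic energy above the complex of the two partners. Counted from the complex of the two partners the barrier in electronic energy is 13.7 kcal/mol higher than counted from the separated molecules. Its free-energy counterpart is a 20.6 kcal/mol barrier in free energy above the complex of the two partners.

The reaction has a -1.3 kcal/mol reaction energy in electronic energy between the minima at the two ends of the path (a count from the complex of the reactants, not from the separated molecules). The potential learned to reproduce ωB97M-V/def2-TZVPD energies and forces. The numbers include one correction fitted to DFT on like steps: the energy of the saddle point was lowered by three tenths of a kcal/mol.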